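Which groups sit on the reacting atoms of `N#CC[N:4]=[N+:8]=[N-:9].C[C:6]#[C:2]c1cc(F)cc(F)c1>>C[c:6]1[n:4](CC#N)[n:8][n:9][c:2]1-c1cc(F)cc(F)c1`? On the azide, N4 bears the cyanomethyl group and N9 is the bare terminus, with N8 between them. On the alkyne, C6 bears a methyl group and C2 a difluorophenyl ring. The drawing asks for two new bonds: N4-C6 forms and N9-C2 forms. The product has a five-membered ring of three nitrogen and two carbon atoms.

The step drawn here, read from left to right, is a 1,3-dipolar cycloaddition of an azide to an alkyne.

What should the structures alone lead one to think? Conjugation of the aryl group with the triple bond should help a little. The forecaster mistakenly held that the two fluorine atoms should make the alkyne a weaker partner for the nucleophilic end of the azide, whereas meta fluorines withdraw electrons and make it, if anything, a better one. The methyl group on C6 and the cyanomethyl arm on N4 should raise the barrier when two substituted termini meet. The forecaster reasoned that the cyanomethyl group would make the azide a slightly better electrophile at N9 and a poorer nucleophile at N4. The forecaster concluded that the barrier would be somewhat above the usual range for unactivated pairs. The forecaster expected a strongly exothermic step from turning a triple bond and the cumulated azide into an aromatic ring with two new sigma bonds. Conjugation to the aryl ring should add to that.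

How high is the barrier, and what exactly is being counted? The convention comes first: what follows is electronic energy at ωB97M-V/def2-TZVP on geometries from B3LYP-D3(BJ)/def2-SVP in the gas phase, with each barrier counted from the complex of the two partners, wherever nothing else is named. The calculation finds a barrier of 25.4 kcal/mol in electronic energy above the complex of the two partners at ωB97M-V/def2-TZVP//B3LYP-D3(BJ)/def2-SVP in the gas phase. The blind forecast of 27.0 kcal/mol for the barrier in electronic energy above the complex of the two partners at ωB97M-V/def2-TZVP//B3LYP-D3(BJ)/def2-SVP in the gas phase proved 1.6 kcal/mol too high, which counts as a hit.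

Is that the whole answer? Vibrations are the next thing to ask about, and the saddle point then stands at a barrier of 25.5 kcal/mol in electronic energy with zero-point energy above the complex of the two partners at ωB97M-V/def2-TZVP//B3LYP-D3(BJ)/def2-SVP in the gas phase. Enthalpy comes next, with a barrier of 24.4 kcal/mol in enthalpy above the complex of the two partners at ωB97M-V/def2-TZVP//B3LYP-D3(BJ)/def2-SVP in the gas phase. The harmonic treatment of free energy brings a barrier of 27.8 kcal/mol in free energy (harmonic, 1 atm) above the complex of the two partners at ωB97M-V/def2-TZVP//B3LYP-D3(BJ)/def2-SVP in the gas phase. What about the softest vibrations? The treatment of low modes after Grimme places each vibration's entropy between that of a harmonic oscillator and that of a free rotor, closer to the rotor the softer the vibration, and it leaves zero-point energy and enthalpy harmonic. That treatment brings a barrier of 26.8 kcal/mol in free energy (low modes after Grimme, 1 atm) above the complex of the two partners at ωB97M-V/def2-TZVP//B3LYP-D3(BJ)/def2-SVP in the gas phase. The standard state is the last switch, and there stand a barrier of 27.8 kcal/mol in free energy (harmonic, 1 M) above the complex of the two partners at ωB97M-V/def2-TZVP//B3LYP-D3(BJ)/def2-SVP in the gas phase and a barrier of 26.8 kcal/mol in free energy (low modes after Grimme, 1 M) above the complex of the two partners at ωB97M-V/def2-TZVP//B3LYP-D3(BJ)/def2-SVP in the gas phase.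

Does the electronic method matter as well? One set of structures, the saddle point and the minima on both sides as optimised at B3LYP-D3(BJ)/def2-SVP, gives a barrier in electronic energy above the complex of the two partners in the gas phase of 22.0 kcal/mol at B3LYP-D3(BJ)/def2-SVP, 20.8 kcal/mol at B3LYP-D3(BJ)/6-31G(d), 23.6 kcal/mol at B3LYP-D3(BJ)/def2-TZVP, 27.8 kcal/mol at M06-2X/def2-TZVP and 25.4 kcal/mol at ωB97M-V/def2-TZVP. What does each shift come to? With B3LYP-D3(BJ)/def2-SVP as the reference, B3LYP-D3(BJ)/6-31G(d)//B3LYP-D3(BJ)/def2-SVP gives a barrier, counted from the complex of the two partners, that is 1.2 kcal/mol lower, in electronic energy in the gas phase. Staying with the same functional, with B3LYP-D3(BJ)/def2-SVP as the reference, B3LYP-D3(BJ)/def2-TZVP//B3LYP-D3(BJ)/def2-SVP gives a barrier, counted from the complex of the two partners, that is 1.6 kcal/mol higher, in electronic energy in the gas phase. Changing the functional, with B3LYP-D3(BJ)/def2-SVP as the reference, M06-2X/def2-TZVP//B3LYP-D3(BJ)/def2-SVP gives a barrier, counted from the complex of the two partners, that is 5.8 kcal/mol higher, in electronic energy in the gas phase.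

Does a continuum of solvent move the barrier? Going from the gas phase to a conductor-like polarizable continuum model of acetonitrile at B3LYP-D3(BJ)/def2-SVP, in electronic energy, moves the barrier, counted from the complex of the two partners, by 0.1 kcal/mol: the two values count as about the same; going from the gas phase to the SMD (solvation model based on density) continuum model of acetonitrile at B3LYP-D3(BJ)/def2-SVP, in electronic energy, moves the barrier, counted from the complex of the two partners, by 0.2 kcal/mol: the two values count as about the same. The second solvent comes next: going from the gas phase to a conductor-like polarizable continuum model of toluene at B3LYP-D3(BJ)/def2-SVP, in electronic energy, moves the barrier, counted from the complex of the two partners, by 0.1 kcal/mol: the two values count as about the same; going from the gas phase to the SMD (solvation model based on density) continuum model of toluene at B3LYP-D3(BJ)/def2-SVP, in electronic energy, moves the barrier, counted from the complex of the two partners, by 0.3 kcal/mol: the two values count as about the same.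

Where does the step lead? The path shows a -65.9 kcal/mol reaction energy in electronic energy between the minima at the two ends of the path at B3LYP-D3(BJ)/def2-SVP in the gas phase. The step has a -68.1 kcal/mol reaction energy in electronic energy between the minima at the two ends of the path at ωB97M-V/def2-TZVP//B3LYP-D3(BJ)/def2-SVP in the gas phase. The blind forecast of -52.0 kcal/mol for the reaction energy in electronic energy between the minima at the two ends of the path at ωB97M-V/def2-TZVP//B3LYP-D3(BJ)/def2-SVP in the gas phase proved 16.1 kcal/mol too high.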